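`CCC(=O)[C:6]1=[CH:4][CH2:1][N:3]=[N:8][C@@H:5]1C`

One position varies in this series: the group on C6. Seven groups are tried there: propanoyl, ethyl, methoxymethyl, methoxycarbonyloxy, acetyl(methyl)amino, ethoxycarbonyl and acetoxy. The rest of the reactant is the same throughout, with a methyl group on C5 in every member.

Draw the propanoyl member to fix the labels: `CCC(=O)[C:6]1=[CH:4][CH2:1][N:3]=[N:8][C@@H:5]1C>>CCC(=O)/[C:6]([CH:4]=[CH2:1])=[CH:5]\C.[N:3]#[N:8]`. The ring is six-membered and runs C6, C4, C1, N3, N8, C5, then back to C6. It holds two double bonds, one between C4 and C6 and one between N3 and N8. C1 is a ring methylene. C5 carries one hydrogen and the methyl group.

Two bonds break, C1-N3 and C5-N8, and the two nitrogens leave as `[N:3]#[N:8]`. What stays behind is an open chain, here `[CH2:1]=[CH:4]/[C:6](=[CH:5]/C)C(=O)CC`. In that chain C1-C4 rises to a double bond, C6-C5 rises to a double bond and C4-C6 drops to a single bond. The bond between N3 and N8, double as drawn in the ring, is triple in the departing molecule. All seven members make these same changes.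

Where does the varied group stand relative to all this? C6 is one bond from C5 and two bonds from C1, by way of C4. Neither carbon that loses a nitrogen carries the group itself.

Sorting by the atom bonded to C6 gives four sets. Propanoyl and ethoxycarbonyl put a carbonyl carbon there. Ethyl and methoxymethyl put a saturated carbon there. Methoxycarbonyloxy and acetoxy put an oxygen there, and that oxygen bears a carbonyl group in turn. Acetyl(methyl)amino, as in `CC(=O)N(C)C1=CCN=N[C@H]1C`, puts a nitrogen there and has a set of its own.

Open questions for these notes: how high is the barrier in each member, and which other quantity moves from member to member along with it?

Barriers now. Barriers are counted from the reactant at its lowest located minimum; unless something else is named they are given in electronic energy, in the gas phase, at ωB97M-V/def2-TZVP//B3LYP-D3(BJ)/def2-SVP. Ethyl goes beside propanoyl: the barrier in electronic energy above the reactant at its lowest located minimum at ωB97M-V/def2-TZVP//B3LYP-D3(BJ)/def2-SVP in the gas phase for the ethyl member, 12.5 kcal/mol, is lower than that for the propanoyl member, 14.4 kcal/mol. Methoxymethyl and methoxycarbonyloxy make the next pair: the barrier in electronic energy above the reactant at its lowest located minimum at ωB97M-V/def2-TZVP//B3LYP-D3(BJ)/def2-SVP in the gas phase for the methoxymethyl member, 11.9 kcal/mol, and that for the methoxycarbonyloxy member, 11.4 kcal/mol, are about the same. Ethoxycarbonyl goes beside acetoxy: the barrier in electronic energy above the reactant at its lowest located minimum at ωB97M-V/def2-TZVP//B3LYP-D3(BJ)/def2-SVP in the gas phase for the ethoxycarbonyl member, 12.5 kcal/mol, and that for the acetoxy member, 11.7 kcal/mol, are about the same. The nitrogen set stands alone, and the calculation gives a barrier for the acetyl(methyl)amino member of 10.8 kcal/mol in electronic energy above the reactant at its lowest located minimum at ωB97M-V/def2-TZVP//B3LYP-D3(BJ)/def2-SVP in the gas phase. Across all seven there is a range of 3.6 kcal/mol between the lowest and the highest value of the barrier in electronic energy above the reactant at its lowest located minimum at ωB97M-V/def2-TZVP//B3LYP-D3(BJ)/def2-SVP in the gas phase in the series.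

The first quantity to lay beside these is the reaction energy, ring on one side, chain and nitrogen on the other. In rising order of the reaction energy in electronic energy between the separate, relaxed molecules of the two sides at ωB97M-V/def2-TZVP//B3LYP-D3(BJ)/def2-SVP in the gas phase: the acetyl(methyl)amino member, -39.1 kcal/mol; the methoxycarbonyloxy member, -37.3 kcal/mol, and the acetoxy member, -37.0 kcal/mol, about the same; the ethyl member, -35.4 kcal/mol, and the methoxymethyl member, -34.8 kcal/mol, about the same; the propanoyl member, -32.3 kcal/mol, and the ethoxycarbonyl member, -32.0 kcal/mol, about the same.

Does the reaction energy go along with the barrier here?

Among the seven members, in every pair that differs in both, the lower barrier in electronic energy above the reactant at its lowest located minimum at ωB97M-V/def2-TZVP//B3LYP-D3(BJ)/def2-SVP in the gas phase goes with the lower reaction energy between the separate, relaxed molecules of the two sides; in one further pair the barrier differs though the reaction energy does not.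

Next, the saddle point itself. By bond order is meant the Wiberg bond order in the IAO basis, by charge the IAO charge, at B3LYP-D3(BJ)/def2-SVP. How far have the two bonds that break come at that point? The transition state is early in all seven members. In the saturated-carbon set, C5-N8 and C1-N3 are about equally far along at the transition state of the ethyl member, and C5-N8 and C1-N3 are about equally far along at the transition state of the methoxymethyl member. For the nitrogen set, at the transition state of the acetyl(methyl)amino member, C5-N8 and C1-N3 are about equally far along.

What charge does C5 carry, set by set? The carbonyl-carbon set has C5 with a charge of -0.03 e at the transition state of the propanoyl member and C5 with a charge of -0.03 e at the transition state of the ethoxycarbonyl member. The saturated-carbon set has C5 with a charge of -0.06 e at the transition state of the ethyl member and C5 with a charge of -0.05 e at the transition state of the methoxymethyl member. The oxygen set has C5 with a charge of -0.08 e at the transition state of the methoxycarbonyloxy member and C5 with a charge of -0.08 e at the transition state of the acetoxy member. The nitrogen set has C5 with a charge of -0.07 e at the transition state of the acetyl(methyl)amino member.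

Now the distances, starting with C5-N8, the bond at the carbon beside the varied position. In rising order of the length of C5-N8 at the transition state: the propanoyl member, 1.78 Å, and the ethoxycarbonyl member, 1.79 Å, about the same; the methoxymethyl member, 1.84 Å, and the acetyl(methyl)amino member, 1.85 Å, and the ethyl member, 1.85 Å, and the acetoxy member, 1.87 Å, and the methoxycarbonyloxy member, 1.87 Å, about the same.

Does the C5-N8 distance at the transition state go along with the barrier?

Among the seven members, in every pair that differs in both, the lower barrier in electronic energy above the reactant at its lowest located minimum at ωB97M-V/def2-TZVP//B3LYP-D3(BJ)/def2-SVP in the gas phase goes with the longer C5-N8 distance at the transition state; in four further pairs the barrier differs though that distance does not.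

On to C1-N3. With a carbonyl carbon on C6 the optimised structures have a C1-N3 distance of 1.87 Å at the transition state of the propanoyl member and a C1-N3 distance of 1.86 Å at the transition state of the ethoxycarbonyl member. With a saturated carbon on C6 they have a C1-N3 distance of 1.81 Å at the transition state of the ethyl member and a C1-N3 distance of 1.83 Å at the transition state of the methoxymethyl member. With oxygen on C6 they have a C1-N3 distance of 1.78 Å at the transition state of the methoxycarbonyloxy member and a C1-N3 distance of 1.78 Å at the transition state of the acetoxy member. With nitrogen on C6 the structure has a C1-N3 distance of 1.79 Å at the transition state of the acetyl(methyl)amino member.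

Does the C1-N3 distance at the transition state go along with the barrier?

Among the seven members, in every pair that differs in both, the lower barrier in electronic energy above the reactant at its lowest located minimum at ωB97M-V/def2-TZVP//B3LYP-D3(BJ)/def2-SVP in the gas phase goes with the shorter C1-N3 distance at the transition state; in three further pairs the barrier differs though that distance does not.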